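What has to happen to the bonds in `c1ccc([CH2:9][S:8][S@:2](c2cccnc2)=[O:4])cc1>>c1cncc([S:2][OH:4])c1.c1ccc([CH:9]=[S:8])cc1`, and how high is the barrier of this step?

H9-O4 has to form, while H9-C9 and S8-S2 have to break. As drawn, from left to right, this step is a syn elimination of a thiosulfinate over five centres, giving a thiocarbonyl compound and a sulfenic acid.

Take the reactant atom by atom. C9 is a benzylic carbon: it bears a phenyl ring, S8, H9 and a second hydrogen. S8 is a divalent sulfur that links C9 to S2 and carries nothing else. S2 is the stereocentre of the molecule as drawn. Besides S8, it bears O4 through a double bond and a pyridine ring, with one ring carbon between the point of attachment and the ring nitrogen. O4 is terminal and is bound to S2 alone. C9 and O4 are joined only through the chain of S8 and S2, and H9 passes from one end of that chain to the other. S8-S2 is the sole link between the two halves of the reactant, and when it breaks two separate molecules result. C9-S8 rises to a double bond. In the thiocarbonyl compound `[S:8]=[CH:9]c1ccccc1`, C9 now bears a single hydrogen and S8 is terminal. In the sulfenic acid `[OH:4][S:2]c1cccnc1`, S2 is divalent and has lost its stereocentre, and O4 stands singly bound between S2 and H9.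

Barriers from the reactant at its lowest located minimum, in electronic energy, in the gas phase, on geometries optimised at B3LYP-D3(BJ)/def2-SVP. From M06-2X/def2-TZVP to ωB97M-V/def2-TZVP this step's barrier goes from 25.3 kcal/mol to 27.5 kcal/mol: by +2.2 kcal/mol. In its class 96 steps are computed alike, median move +2.1 kcal/mol; between +1.8 kcal/mol and +2.2 kcal/mol fall eight of ten moves: this step lies at the upper edge of that span. Take what M06-2X/def2-TZVP gives for the barrier of a next step computed alike, add the class's median, and the result estimates the ωB97M-V/def2-TZVP barrier within an allowance of 0.3 kcal/mol: of the steps counted, eight of ten or more bear that out. Left as they are, this step's two barriers are 2.2 kcal/mol apart; the sum with the median, 27.4 kcal/mol, is 0.1 kcal/mol off, within the allowance. None of the 96 steps counted is this step.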